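Student: When `N#CC#[N+][O-]` meets `C=C(F)C=O`, how do the two new ring bonds come about, and how high is the climb?

Tutor: Let us start with what the drawings show. In `N#C[C:2]#[N+:3][O-:9]` the carbon C2 carries a cyano group and is triply bonded to N3, which bears a formal positive charge. N3 in turn is bonded to O9, which bears the formal negative charge. In `O=C[C:6](F)=[CH2:4]` the alkene runs from C4, a plain methylene end, to C6. C6 carries both a fluorine atom and an aldehyde group.

Now look at the product, `N#C[C:2]1=[N:3][O:9][C@:6](F)(C=O)[CH2:4]1`. It holds a ring of five atoms: C2, N3, O9, C6 and C4. Two bonds are new. C2-C4 forms between the cyano-bearing carbon and the methylene end. O9-C6 forms between the oxygen and the carbon that holds fluorine and the aldehyde group. Inside the partners, C2-N3 drops to a double bond and C4-C6 drops to a single bond. C6 ends up with four different neighbours and is a stereocentre in the drawn product.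

That leaves open questions which the drawings alone leave unanswered. Where along the path does the transition state lie? Do the two new bonds change together or one after the other? How high is the barrier?

Two conventions come before any number. On energies, the level is B3LYP-D3(BJ)/def2-SVP in the gas phase and the energies are given in electronic energy, unless something else is named; a barrier is counted from the complex of the two partners. On the bonds, bond orders are Wiberg bond orders in the IAO basis and charges are IAO charges.

We now walk along the path from the reactant end. The place to stop is the top of the climb, and the things to look at there are the two gaps that have to close, carbon to carbon and oxygen to carbon. In the calculation, at 23% of the stretch of the path in which the bonds change the electronic energy at B3LYP-D3(BJ)/def2-SVP in the gas phase is 12.6 kcal/mol above the complex of the two partners, with C2-C4 at 2.18 Å (bond order 0.30), O9-C6 at 2.50 Å (0.14). The reacting atoms form a ring of five atoms there, with the aldehyde carbonyl group s-cis to the reacting C4-C6 double bond. As to position, the transition state comes at 23% of the stretch of the path in which the bonds change.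

The height of this point is the answer to your second question. The geometry's own level yields a barrier of 12.6 kcal/mol in electronic energy above the complex of the two partners at B3LYP-D3(BJ)/def2-SVP in the gas phase. A second energy on the same geometry comes out as a barrier of 15.5 kcal/mol in electronic energy above the complex of the two partners at ωB97M-V/def2-TZVP//B3LYP-D3(BJ)/def2-SVP in the gas phase.

Next we go on past the top, toward the product end. Keep your eye on the same two contacts, and ask how each stands while the ring closes. On that side of the path, at 77% of the stretch of the path in which the bonds change the electronic energy at B3LYP-D3(BJ)/def2-SVP in the gas phase is 18.0 kcal/mol below the complex of the two partners, with C2-C4 at 1.55 Å (bond order 0.94), O9-C6 at 1.91 Å (0.59).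

Compare the two stops for yourself, bond by bond, lengths and bond orders alike. What remains is your question about the sequence of the two new bonds, and the computed path settles it: along the path C2-C4 changes before O9-C6.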